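`[CH2:1]=[N+:8]=[N-:9].COC[C:6](C)=[CH2:3]`

Notes to self on what "the barrier" means for this cycloaddition. The reacting atoms C1, N8, N9, C3 and C6 form a ring of five atoms at the transition state. The partners are `[CH2:1]=[N+:8]=[N-:9]` and `COC[C:6](C)=[CH2:3]`, and the whole step is `[CH2:1]=[N+:8]=[N-:9].COC[C:6](C)=[CH2:3]>>COC[C@:6]1(C)[CH2:1][N:8]=[N:9][CH2:3]1`. C1 is the methylene end of the diazo compound and N9 is its terminal nitrogen. C6 is the alkene carbon that carries the methyl group and the methoxymethyl group, and C3 is the alkene's methylene end. Two bonds form: C1-C6 is a new bond, and N9-C3 is a new bond. C6-C3 drops to a single bond, and C1-N8 drops to a single bond. The product `COCC1(C)CN=NC1` is a five-membered ring with a nitrogen-nitrogen double bond.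

How high is the saddle point, and how does the number depend on the kind of energy quoted and on the level of theory?

Convention before anything else: energies are given in electronic energy at ωB97M-V/def2-TZVP//B3LYP-D3(BJ)/def2-SVP in the gas phase, unless something else is named, and a barrier is counted from the separated molecules. With that settled, the calculation gives a barrier in electronic energy above the separated molecules at ωB97M-V/def2-TZVP//B3LYP-D3(BJ)/def2-SVP in the gas phase that comes to 18.8 kcal/mol.

Now the kinds of energy. Zero-point energy is the vibrational energy that a molecule keeps even in its lowest vibrational state. Adding it, going from electronic energy to electronic energy with zero-point energy at B3LYP-D3(BJ)/def2-SVP in the gas phase raises the barrier, counted from the separated molecules, by 1.9 kcal/mol. For the enthalpy, going from electronic energy to enthalpy at B3LYP-D3(BJ)/def2-SVP in the gas phase moves the barrier, counted from the separated molecules, by 0.9 kcal/mol, which counts as about the same. Then the free energy: going from electronic energy to free energy (harmonic, 1 atm) at B3LYP-D3(BJ)/def2-SVP in the gas phase raises the barrier, counted from the separated molecules, by 13.8 kcal/mol. With the other treatment of low modes, going from electronic energy to free energy (low modes after Grimme, 1 atm) at B3LYP-D3(BJ)/def2-SVP in the gas phase raises the barrier, counted from the separated molecules, by 13.9 kcal/mol. Changing the standard state, I get a barrier in free energy (harmonic, 1 M) above the separated molecules at ωB97M-V/def2-TZVP//B3LYP-D3(BJ)/def2-SVP in the gas phase that comes to 30.7 kcal/mol. With both changes in place, the result is a barrier in free energy (low modes after Grimme, 1 M) above the separated molecules at ωB97M-V/def2-TZVP//B3LYP-D3(BJ)/def2-SVP in the gas phase that comes to 30.8 kcal/mol.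

Next the level of theory, same geometries throughout: on the geometries optimised at B3LYP-D3(BJ)/def2-SVP, the saddle point's and those of the minima on both sides, the barrier in electronic energy above the separated molecules in the gas phase comes to 15.1 kcal/mol at B3LYP-D3(BJ)/def2-SVP, 15.8 kcal/mol at M06-2X/6-31G(d), 19.9 kcal/mol at M06-2X/def2-TZVP, 18.1 kcal/mol at ωB97X-D/def2-SVP and 18.8 kcal/mol at ωB97M-V/def2-TZVP. Against the geometry's own level, going from B3LYP-D3(BJ)/def2-SVP to M06-2X/6-31G(d)//B3LYP-D3(BJ)/def2-SVP, in electronic energy in the gas phase, moves the barrier, counted from the separated molecules, by 0.7 kcal/mol, which counts as about the same. With the other basis set, going from B3LYP-D3(BJ)/def2-SVP to M06-2X/def2-TZVP//B3LYP-D3(BJ)/def2-SVP, in electronic energy in the gas phase, raises the barrier, counted from the separated molecules, by 4.8 kcal/mol. Also, going from B3LYP-D3(BJ)/def2-SVP to ωB97X-D/def2-SVP//B3LYP-D3(BJ)/def2-SVP, in electronic energy in the gas phase, raises the barrier, counted from the separated molecules, by 3.0 kcal/mol.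

Solvent models close the notes. For acetonitrile, going from the gas phase to the SMD (solvation model based on density) continuum model of acetonitrile at B3LYP-D3(BJ)/def2-SVP, in electronic energy, moves the barrier, counted from the separated molecules, by 0.8 kcal/mol, which counts as about the same. For toluene, going from the gas phase to the SMD (solvation model based on density) continuum model of toluene at B3LYP-D3(BJ)/def2-SVP, in electronic energy, moves the barrier, counted from the separated molecules, by 0.6 kcal/mol, which counts as about the same.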